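`CC(=O)OCc1cc[c:8]([O:6][C:9](C)=[S:1])cc1`

Groups at the reacting atoms, left side first: C8 is a ring carbon bonded to O6, O6 is bonded to C9, and C9 carries a methyl group and a double bond to S1, all as drawn here: `CC(=O)OCc1cc[c:8]([O:6][C:9](C)=[S:1])cc1>>CC(=O)OCc1cc[c:8]([S:1][C:9](C)=[O:6])cc1`. As drawn, from left to right, this step is a 1,3 shift of an aryl group from oxygen to sulfur in O-aryl thiono compounds.

The reactant is built on a six-membered benzene ring. The ring carbon opposite C8 bears a methylene carbon, and that methylene carbon is joined to the oxygen of an acetate ester. Each ring neighbour of C8 is a carbon bearing one hydrogen. In the reactant, S1 is a terminal atom, bonded to C9 alone, and O6 is the bridge between the ring and C9.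

The product is an isomer of the reactant, with the same atoms and a different connectivity at the reacting centre. There, S1 is the bridge between C8 and C9, and O6 is the terminal atom, bonded to C9 alone. The group on the ring is now a thioacetate.

On the product side, C8-S1 is a new bond, and C8-O6 is gone. O6-C9 rises to a double bond, and C9-S1 drops to a single bond.

None of C8, O6, C9 and S1 bears a hydrogen on either side, and neither molecule has a formal charge. The reactant has one carbon-oxygen double bond and one carbon-sulfur double bond. The product has two carbon-oxygen double bonds, one at C9 and one in the ester.

The energies are electronic, in the gas phase; by reaction energy is meant the difference between the reactant and the product, each at its lowest located minimum; the geometries come from B3LYP-D3(BJ)/def2-SVP and stay the same at both levels. This step's reaction energy is -10.8 kcal/mol at M06-2X/def2-TZVP and -11.9 kcal/mol at ωB97M-V/def2-TZVP: the reaction energy shifts by -1.1 kcal/mol. Within the class, over 253 counted steps, the same change of level shifts the reaction energy by -1.2 kcal/mol in the median, by -1.5 kcal/mol to -1.1 kcal/mol in eight of ten; this step, one of those counted, lies at the upper end of that span. Given a further step of the class, take 1.2 kcal/mol off the value at M06-2X/def2-TZVP, and the result estimates that step's reaction energy at ωB97M-V/def2-TZVP, with a margin of 0.3 kcal/mol, as far as that span reaches from the median; the margin tells how well the one level can stand in for the other in this class, not how accurate either is. This step by the rule: -10.8 kcal/mol less 1.2 kcal/mol comes to -12.0 kcal/mol; the calculation at ωB97M-V/def2-TZVP has -11.9 kcal/mol; the two values lie 0.1 kcal/mol apart, inside the margin; taken over unchanged, the value at M06-2X/def2-TZVP would lie 1.1 kcal/mol from the one at ωB97M-V/def2-TZVP.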